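I start with what is drawn. Two copies of the same molecule, `CC=C=O`, meet. In the one written `C[CH:9]=[C:4]=O`, C9 bears a methyl group and a hydrogen and is double-bonded to C4, the carbonyl carbon. In the other, `CC=[C:2]=[O:5]`, C2 is the carbonyl carbon and O5 its oxygen, and next to C2 stands a carbon with a methyl group.

Now the product, `C/C=[C:2]1/[C@H:9](C)[C:4](=O)[O:5]1`. C9-C2 forms. C4-O5 forms. C9-C4 drops to a single bond. C2-O5 drops to a single bond. I trace the ring: C2, C9, C4, O5, back to C2. It has four members. C4 keeps its carbonyl oxygen outside the ring. C2 keeps its double bond to the methyl-bearing carbon, also outside the ring. C9 becomes a stereocentre with its methyl group.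

That settles the connectivity. The saddle point and the minima on both sides were optimised at B3LYP-D3(BJ)/def2-SVP. Every other level is a single point on those geometries.

What is open? How high is the barrier at the geometry's own level? What does each of the other levels give for it? What do they give for the reaction energy?

I fix the convention: energies are given in electronic energy at B3LYP-D3(BJ)/def2-SVP in the gas phase, unless something else is named, and a barrier is counted from the separated molecules.

Barriers come next, level by level: the barrier in electronic energy above the separated molecules in the gas phase, always with the saddle point and the minima on both sides as optimised at B3LYP-D3(BJ)/def2-SVP, comes to 17.0 kcal/mol at B3LYP-D3(BJ)/def2-SVP, 18.3 kcal/mol at B3LYP-D3(BJ)/def2-TZVP, 13.9 kcal/mol at PBE0-D3(BJ)/def2-SVP and 18.5 kcal/mol at ωB97X-D/def2-SVP.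

Now the reaction energies, in the same order. The geometry's own level yields a reaction energy in electronic energy between the separate, relaxed molecules of the two sides at B3LYP-D3(BJ)/def2-SVP in the gas phase that comes to -32.4 kcal/mol. Then comes a reaction energy in electronic energy between the separate, relaxed molecules of the two sides at B3LYP-D3(BJ)/def2-TZVP//B3LYP-D3(BJ)/def2-SVP in the gas phase that comes to -26.1 kcal/mol. The third entry is a reaction energy in electronic energy between the separate, relaxed molecules of the two sides at PBE0-D3(BJ)/def2-SVP//B3LYP-D3(BJ)/def2-SVP in the gas phase that comes to -40.0 kcal/mol. The fourth is a reaction energy in electronic energy between the separate, relaxed molecules of the two sides at ωB97X-D/def2-SVP//B3LYP-D3(BJ)/def2-SVP in the gas phase that comes to -37.4 kcal/mol.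

Only the shifts of the barrier remain. Set against B3LYP-D3(BJ)/def2-SVP, B3LYP-D3(BJ)/def2-TZVP//B3LYP-D3(BJ)/def2-SVP raises the barrier, counted from the separated molecules, by 1.3 kcal/mol, both in electronic energy in the gas phase. Set against B3LYP-D3(BJ)/def2-SVP, PBE0-D3(BJ)/def2-SVP//B3LYP-D3(BJ)/def2-SVP lowers the barrier, counted from the separated molecules, by 3.1 kcal/mol, both in electronic energy in the gas phase. Set against B3LYP-D3(BJ)/def2-SVP, ωB97X-D/def2-SVP//B3LYP-D3(BJ)/def2-SVP raises the barrier, counted from the separated molecules, by 1.4 kcal/mol, both in electronic energy in the gas phase. Outside that comparison, for steps of this kind the more reliable ωB97M-V/def2-TZVP puts the reaction energy about 7 kcal/mol lower than B3LYP-D3(BJ)/def2-TZVP does, which would make it about -33 kcal/mol for this step. ωB97M-V/def2-TZVP also gives this step a barrier of 17.9 kcal/mol, though there it is not clearly the better level.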